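The bonds that have to be made and broken are named by the atom labels of the reaction as drawn: `[CH2:1]=[N+:8]=[N-:3].CC(C)(C)/[CH:2]=[CH:6]/[N+](=O)[O-]>>CC(C)(C)[C@@H:2]1[N:3]=[N:8][CH2:1][C@H:6]1[N+](=O)[O-]`. The step drawn here, read from left to right, is a 1,3-dipolar cycloaddition of a diazo compound to an alkene. Two bonds form, C1-C6 and N3-C2, and no bond breaks. C1-N8 drops to a single bond, and C6-C2 drops to a single bond. N8-N3 is drawn as a double bond on both sides of the arrow, so the drawing assigns it no change.

The diazo partner is diazomethane, `[CH2:1]=[N+:8]=[N-:3]`, a chain of three heavy atoms. C1 is its methylene carbon and bears two hydrogens. N8 is the central nitrogen, with a formal positive charge, and N3 is the terminal nitrogen, with a formal negative charge. The alkene partner is `CC(C)(C)/[CH:2]=[CH:6]/[N+](=O)[O-]`. Each of its two alkene carbons bears one hydrogen. C2 also bears a tert-butyl group and C6 a nitro group, and these two groups are drawn trans across C6-C2.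

The drawn pairing of the ends is specific: the methylene carbon C1 bonds to C6, the carbon with the nitro group, and the terminal nitrogen N3 bonds to C2, the carbon with the tert-butyl group. At the saddle point the reacting atoms C1, N8, N3, C2 and C6 form a ring of five atoms.

The product is `CC(C)(C)[C@@H:2]1[N:3]=[N:8][CH2:1][C@H:6]1[N+](=O)[O-]`. The two new bonds close a ring of five atoms in it, and N8 and N3 carry no formal charge there. C1 is a ring methylene carbon, while C2 and C6 are stereocentres, each bearing one hydrogen and its original group.

Counted from the separated molecules; in this class two molecules meet at the saddle point; all at B3LYP-D3(BJ)/def2-SVP in the gas phase, the geometries and harmonic frequencies too. Added here is the change in zero-point energy, the energy that a molecule's vibrations keep even at absolute zero. A correction of +2.1 kcal/mol leads from 9.5 kcal/mol in electronic energy to 11.6 kcal/mol with zero-point energy. Four in five of 641 counted reactions of the class show a correction from +1.2 kcal/mol to +2.0 kcal/mol, median +1.6 kcal/mol. Among these reactions a correction of +1.6 kcal/mol brought the electronic barrier to the one with zero-point energy, within a margin of 0.4 kcal/mol, in at least four cases in five. This reaction's own sum, 11.1 kcal/mol, misses the computed 11.6 kcal/mol by 0.5 kcal/mol: outside the margin.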